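Question: for the rearrangement `C[N:9]1C[CH:8]=[N:4]N[C:2]1=O>>C[N:9]1C[C@H:8]1[N:4]1N[C:2]1=O`, how high is the barrier at each level of theory applied to it, and how far does each level move the barrier away from the value of the level at which the geometries were found?

Answer. The reactant `C[N:9]1C[CH:8]=[N:4]N[C:2]1=O` is a six-membered ring. N9 carries a methyl group and is joined on one side to the carbonyl carbon C2 and on the other to a methylene group. That methylene group leads on to C8, which bears one hydrogen and is drawn with a double bond to N4. N4 is bonded to a nitrogen bearing a hydrogen, and this nitrogen is bonded to C2, which closes the ring.

In the product `C[N:9]1C[C@H:8]1[N:4]1N[C:2]1=O` two three-membered rings stand in place of the six-membered one. N9-C8 forms, so N9, the methylene carbon and C8 make up one small ring. C2-N4 forms, so N4, its nitrogen neighbour and C2 make up the other. N9-C2 breaks, and C8-N4 drops to a single bond, which remains as the link between the two small rings. At the saddle point the reacting atoms N9, C8, N4 and C2 form a ring of four atoms.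

Two things are open. How high is the climb to this saddle point at each level? How much energy separates the two ends of the path?

For the convention of the energies, the level is B3LYP-D3(BJ)/def2-SVP in the gas phase and the energies are given in electronic energy, unless something else is named; a barrier is counted from the minimum at the reactant end of the path. For the climb, on the geometries optimised at B3LYP-D3(BJ)/def2-SVP, the saddle point's and those of the minima on both sides, the barrier in electronic energy above the minimum at the reactant end of the path in the gas phase comes to 105.5 kcal/mol at B3LYP-D3(BJ)/def2-SVP, 105.2 kcal/mol at B3LYP/def2-SVP, 97.6 kcal/mol at M06-2X/def2-TZVP and 98.0 kcal/mol at ωB97M-V/def2-TZVP.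

Next come the reaction energies, in the same order of levels. At the geometry's own level the calculation gives a reaction energy in electronic energy between the minima at the two ends of the path at B3LYP-D3(BJ)/def2-SVP in the gas phase that comes to 75.9 kcal/mol. Leaving out the dispersion term, it gives a reaction energy in electronic energy between the minima at the two ends of the path at B3LYP/def2-SVP//B3LYP-D3(BJ)/def2-SVP in the gas phase that comes to 74.5 kcal/mol. The third level yields a reaction energy in electronic energy between the minima at the two ends of the path at M06-2X/def2-TZVP//B3LYP-D3(BJ)/def2-SVP in the gas phase that comes to 67.2 kcal/mol. The fourth yields a reaction energy in electronic energy between the minima at the two ends of the path at ωB97M-V/def2-TZVP//B3LYP-D3(BJ)/def2-SVP in the gas phase that comes to 69.2 kcal/mol.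

Now the shifts of the barrier against the geometry's own level. According to the calculation, in electronic energy in the gas phase, the change from B3LYP-D3(BJ)/def2-SVP to B3LYP/def2-SVP//B3LYP-D3(BJ)/def2-SVP moves the barrier, counted from the minimum at the reactant end of the path, by 0.3 kcal/mol, which counts as about the same. For the next level, in electronic energy in the gas phase, the change from B3LYP-D3(BJ)/def2-SVP to M06-2X/def2-TZVP//B3LYP-D3(BJ)/def2-SVP lowers the barrier, counted from the minimum at the reactant end of the path, by 7.9 kcal/mol. For the remaining level, in electronic energy in the gas phase, the change from B3LYP-D3(BJ)/def2-SVP to ωB97M-V/def2-TZVP//B3LYP-D3(BJ)/def2-SVP lowers the barrier, counted from the minimum at the reactant end of the path, by 7.5 kcal/mol.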